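How high is the barrier for `COC/[CH:6]=[CH:8]/[CH:5]=[CH:7]/C.FC(F)[CH:2]=[O:3]>>COC[C@H:6]1[CH:8]=[CH:5][C@@H:7](C)[C@@H:2](C(F)F)[O:3]1`, and how much does that number depend on the level of theory?

Let us start with the bonds. C7-C2 and C6-O3 are the two new bonds, and each of them joins the two molecules. C2-O3 drops to a single bond. C8-C6 and C7-C5 drop to single bonds as well, and C5-C8 rises to a double bond, which is the one double bond left in the six-membered ring of the product.

As drawn, from left to right, this step is a hetero-Diels-Alder reaction of a diene with a heterodienophile.

The saddle point and the minima on both sides were optimised at B3LYP-D3(BJ)/def2-SVP. At the saddle point the reacting atoms form a ring of six atoms, and the transition state is endo. Every other level you will meet here is a single point on those geometries. So your question splits in two. What barrier and what reaction energy belong to each level? And how large is the shift of each barrier against the geometry's own level?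

The setting, unless another is named: electronic energy, B3LYP-D3(BJ)/def2-SVP, the gas phase, with a barrier measured from the separated molecules.

For this step the calculation finds a barrier that comes to 7.6 kcal/mol in electronic energy above the separated molecules at B3LYP-D3(BJ)/def2-SVP in the gas phase. Beside it stands a reaction energy of -33.2 kcal/mol in electronic energy between the separate, relaxed molecules of the two sides at B3LYP-D3(BJ)/def2-SVP in the gas phase. These two numbers are the starting point for every shift below.

Now let the basis set change while the functional stays. On those same geometries the step has a barrier that comes to 15.0 kcal/mol in electronic energy above the separated molecules at B3LYP-D3(BJ)/def2-TZVP//B3LYP-D3(BJ)/def2-SVP in the gas phase. From B3LYP-D3(BJ)/def2-SVP to B3LYP-D3(BJ)/def2-TZVP//B3LYP-D3(BJ)/def2-SVP the barrier, counted from the separated molecules, rises by 7.4 kcal/mol; both barriers are in electronic energy in the gas phase. The step there has a reaction energy of -24.9 kcal/mol in electronic energy between the separate, relaxed molecules of the two sides at B3LYP-D3(BJ)/def2-TZVP//B3LYP-D3(BJ)/def2-SVP in the gas phase.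

Next, keep the basis set of the geometry and change the functional. On the same geometries this change yields a barrier that comes to 6.2 kcal/mol in electronic energy above the separated molecules at PBE0-D3(BJ)/def2-SVP//B3LYP-D3(BJ)/def2-SVP in the gas phase. From B3LYP-D3(BJ)/def2-SVP to PBE0-D3(BJ)/def2-SVP//B3LYP-D3(BJ)/def2-SVP the barrier, counted from the separated molecules, falls by 1.4 kcal/mol; both barriers are in electronic energy in the gas phase. Its companion is a reaction energy of -41.3 kcal/mol in electronic energy between the separate, relaxed molecules of the two sides at PBE0-D3(BJ)/def2-SVP//B3LYP-D3(BJ)/def2-SVP in the gas phase.

A further functional on that basis set comes next, with a barrier that comes to 11.1 kcal/mol in electronic energy above the separated molecules at ωB97X-D/def2-SVP//B3LYP-D3(BJ)/def2-SVP in the gas phase. From B3LYP-D3(BJ)/def2-SVP to ωB97X-D/def2-SVP//B3LYP-D3(BJ)/def2-SVP the barrier, counted from the separated molecules, rises by 3.5 kcal/mol; both barriers are in electronic energy in the gas phase. For the whole step it has a reaction energy of -39.1 kcal/mol in electronic energy between the separate, relaxed molecules of the two sides at ωB97X-D/def2-SVP//B3LYP-D3(BJ)/def2-SVP in the gas phase.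

Two levels remain, and they share one more functional and differ in basis set. Take the first of them, which has a barrier that comes to 12.9 kcal/mol in electronic energy above the separated molecules at M06-2X/6-311+G(d,p)//B3LYP-D3(BJ)/def2-SVP in the gas phase. From B3LYP-D3(BJ)/def2-SVP to M06-2X/6-311+G(d,p)//B3LYP-D3(BJ)/def2-SVP the barrier, counted from the separated molecules, rises by 5.3 kcal/mol; both barriers are in electronic energy in the gas phase. The computed counterpart is a reaction energy of -36.5 kcal/mol in electronic energy between the separate, relaxed molecules of the two sides at M06-2X/6-311+G(d,p)//B3LYP-D3(BJ)/def2-SVP in the gas phase.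

The last of the levels has a barrier that comes to 15.5 kcal/mol in electronic energy above the separated molecules at M06-2X/def2-TZVP//B3LYP-D3(BJ)/def2-SVP in the gas phase. From B3LYP-D3(BJ)/def2-SVP to M06-2X/def2-TZVP//B3LYP-D3(BJ)/def2-SVP the barrier, counted from the separated molecules, rises by 7.9 kcal/mol; both barriers are in electronic energy in the gas phase. On the same geometries the list closes with a reaction energy of -34.5 kcal/mol in electronic energy between the separate, relaxed molecules of the two sides at M06-2X/def2-TZVP//B3LYP-D3(BJ)/def2-SVP in the gas phase.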